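In `C[C:4]#[N+:8][CH2-:2].C[N:3]=[CH2:1]>>C[C:4]1=[N:8][CH2:2][N:3](C)[CH2:1]1`, a methyl group sits on C4 of the nitrile ylide and another on N3 of the imine, while C2 and C1 each bear two hydrogens. As drawn, from left to right, this step is a 1,3-dipolar cycloaddition of a nitrile ylide to an imine. In the ylide, C4 is triple-bonded to N8, which carries a formal positive charge, and N8 is joined to C2, which carries a formal negative charge. The imine has a double bond between C1 and N3. Two bonds form: C4-C1 joins the methyl-bearing carbon of the ylide to the methylene carbon of the imine, and C2-N3 joins the methylene end of the ylide to the imine nitrogen. C1-N3 drops to a single bond. The product is an uncharged five-membered ring in which C4 now bears a double bond to N8 and N3 bears three single bonds. The two barriers are taken from the separated molecules; one level serves throughout, B3LYP-D3(BJ)/def2-SVP in the gas phase, for geometries and harmonic frequencies too; in this class two molecules meet at the saddle point. Zero-point energy is what a molecule's vibrations keep at absolute zero; a barrier takes in its change from starting point to saddle point. In electronic energy the barrier is 2.8 kcal/mol, with zero-point energy 4.3 kcal/mol: this step's correction comes to +1.5 kcal/mol. +1.7 kcal/mol is the median correction over 30 of the class's steps, and +1.3 kcal/mol to +2.0 kcal/mol holds four in five of them; the step told here lies inside that range. For a further step of the class: its electronic barrier plus 1.7 kcal/mol, margin 0.4 kcal/mol: enough in at least four of five counted steps. Here: 2.8 kcal/mol plus 1.7 kcal/mol makes 4.5 kcal/mol, against 4.3 kcal/mol computed: 0.2 kcal/mol apart, inside the margin.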